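`O=[C:1]=[CH:4]Cl.C1CO[CH:8]=[CH:2]C1`

A chlorine atom sits on C4 and a ring oxygen sits on C8 in the reaction as drawn: `O=[C:1]=[CH:4]Cl.C1CO[CH:8]=[CH:2]C1>>O=[C:1]1[C@H:4](Cl)[C@H:2]2CCCO[C@@H:8]12`.

The step drawn here, read from left to right, is a [2+2] cycloaddition of a ketene with an alkene to a cyclobutanone.

What is the ketene here? It is chloroketene, `O=[C:1]=[CH:4]Cl`. Its chain runs from the oxygen through C1 to C4. C1 carries a double bond to the oxygen and a double bond to C4, and it bears no further group. C4 carries one hydrogen and the chlorine.

What is the alkene? It is a dihydropyran, `C1CO[CH:8]=[CH:2]C1`. Its ring has six members, five carbons and one oxygen, and holds one double bond, between C8 and C2. C8 carries one hydrogen and is bonded to the ring oxygen. C2 carries one hydrogen and is bonded to a methylene group. Three methylene groups in a row link C2 to the ring oxygen.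

Which bonds change between the two molecules? Two bonds form. C4-C2 forms, and it joins the chlorine-bearing carbon of the ketene to the alkene carbon that carries the methylene group. C1-C8 forms, and it joins the carbonyl carbon of the ketene to the alkene carbon that carries the ring oxygen. C4-C1 drops to a single bond. C8-C2 drops to a single bond.

What is new in the product, `O=[C:1]1[C@H:4](Cl)[C@H:2]2CCCO[C@@H:8]12`? A four-membered ring of C1, C4, C2 and C8 is new, and it shares C8-C2 with the six-membered ring. C1 now bears the ketone oxygen within that ring, C4 the chlorine and one hydrogen, C2 one hydrogen and the methylene group, and C8 one hydrogen and the ring oxygen.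

Counted from the separated molecules; in this class two molecules meet at the saddle point; all at B3LYP-D3(BJ)/def2-SVP, geometries and harmonic frequencies too, as ideal gases at 298.15 K and 1 atm each. The Gibbs free energy of activation is the electronic barrier plus the changes in zero-point energy and thermal enthalpy, plus the entropy term, which is minus the temperature times the change in entropy. This reaction's barrier: 18.1 kcal/mol in electronic energy, 32.3 kcal/mol in free energy; the correction is +14.2 kcal/mol. By itself the entropy term is +13.8 kcal/mol: two molecules that moved freely are one unit at the saddle point, and that motion is now vibration. Four in five of 86 counted reactions of the class show a correction from +12.9 kcal/mol to +14.9 kcal/mol, median +14.1 kcal/mol; here it lies inside that range. What to try on a further reaction of the class: add 14.1 kcal/mol, allow a margin of 1.2 kcal/mol; at least four cases in five stayed inside that. Here: 18.1 kcal/mol plus 14.1 kcal/mol makes 32.2 kcal/mol, against 32.3 kcal/mol computed: 0.1 kcal/mol apart, inside the margin.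

How often such an estimate holds was counted on some computed cases of the class; for further cases it may hold less often.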